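`COC(OC)[C:3](C(OC)OC)=[O+:2][O-:6].[OH2:8]`

C3-O8 and O6-H8 have to be made and O8-H8 has to be broken in `COC(OC)[C:3](C(OC)OC)=[O+:2][O-:6].[OH2:8]>>COC(OC)[C:3](C(OC)OC)([O:2][OH:6])[OH:8]`. The step drawn here, read from left to right, is an addition of the O-H bond of a single water or alcohol molecule across a carbonyl oxide, computed in the gas phase. Two molecules stand on the left. One, `COC(OC)[C:3](=[O+:2][O-:6])C(OC)OC`, is the carbonyl oxide: its central carbon C3 is doubly bonded to O2, which carries a formal positive charge, and O2 is singly bonded to the terminal oxygen O6, which carries a formal negative charge. C3 bears no hydrogen; its two other substituents are identical dimethoxymethyl groups, each a carbon with one hydrogen and two methoxy groups. The other molecule, `[OH2:8]`, is water, with O8 as its oxygen and H8 as the hydrogen that passes from O8 to O6. One molecule stands on the right, `COC(OC)[C:3]([OH:8])([O:2][OH:6])C(OC)OC`, and it carries no formal charges. C3-O8 is a new bond, and O8, still holding its remaining hydrogen, is a hydroxyl group on C3. C3-O2 drops to a single bond. O2 and O6 make up a hydroperoxy group on C3, with H8 at its end. C3 has four single bonds in the product: to O8, to O2 and to the two dimethoxymethyl carbons.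

The geometries come from B3LYP-D3(BJ)/def2-SVP and stay the same at both levels; electronic energies in the gas phase are used throughout; by reaction energy is meant the difference between the separate, relaxed molecules of the two sides. From M06-2X/def2-TZVP to ωB97M-V/def2-TZVP this step's reaction energy goes from -56.0 kcal/mol to -54.3 kcal/mol; the shift is +1.7 kcal/mol. Over 124 counted steps of this class, shifts run from +0.6 kcal/mol to +2.2 kcal/mol in eight cases of ten, with a median of +1.6 kcal/mol; this step is among those counted and lies inside that span. As to a further step of the class, the class's rule gives that step's reaction energy at ωB97M-V/def2-TZVP as the one at M06-2X/def2-TZVP plus 1.6 kcal/mol, allowing 1.0 kcal/mol (how far that span reaches from its median); it is the shift's spread that the margin measures: how near either level comes to the true value is another matter; a margin of more than half the median (1.0 kcal/mol on 1.6 kcal/mol) leaves the sign of the shift settled in eight cases of ten and its size open between +0.6 kcal/mol and +2.2 kcal/mol: what carries over is which way, not how far. Applied to this step, the rule turns -56.0 kcal/mol into -54.4 kcal/mol (plus 1.6 kcal/mol), where ωB97M-V/def2-TZVP gives -54.3 kcal/mol, a gap of 0.1 kcal/mol, inside the margin; taken over unchanged, the value at M06-2X/def2-TZVP would lie 1.7 kcal/mol from the one at ωB97M-V/def2-TZVP.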